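`CC(C)(OC(F)(F)F)[C:4]#[CH:2].Cl[B:9](Cl)[Cl:1]`

Two bonds have to be made, C2-B9 and C4-Cl1, and one has to be broken, B9-Cl1, in `CC(C)(OC(F)(F)F)[C:4]#[CH:2].Cl[B:9](Cl)[Cl:1]>>CC(C)(OC(F)(F)F)/[C:4](=[CH:2]/[B:9](Cl)Cl)[Cl:1]`. As drawn, from left to right, this step is a haloboration of an alkyne, boron and the halogen adding to one side over four centres.

What does each molecule bring to these bonds? The first molecule is a terminal alkyne. C2 is its end carbon and bears one hydrogen. C4 is the inner carbon of the triple bond, and it is joined to a saturated carbon that carries two methyl groups and a trifluoromethoxy group. The second molecule is boron trichloride, in which B9 bears three chlorine atoms, and Cl1 is the one that ends up on carbon.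

What is new in the product? C2 now bears B9, which keeps two chlorine atoms, beside its hydrogen. C4 now bears Cl1 beside the saturated carbon. C2-C4 is drawn as a double bond, with Cl1 and B9 on the same side of it.

Geometries from B3LYP-D3(BJ)/def2-SVP; on them electronic energies in the gas phase, barriers from the separated molecules. From M06-2X/def2-TZVP to ωB97M-V/def2-TZVP this step's barrier goes from 18.0 kcal/mol to 15.3 kcal/mol: by -2.7 kcal/mol. Among the 53 steps of its class computed alike the median move is -2.4 kcal/mol; between -3.1 kcal/mol and -1.9 kcal/mol lie eight of ten: this step lies inside that span. The barrier at ωB97M-V/def2-TZVP of a next step computed alike is estimated by its barrier at M06-2X/def2-TZVP with the class's median added, give or take 0.7 kcal/mol: the sum lay that near in eight of ten or more of the steps counted. With nothing added this step's barriers at M06-2X/def2-TZVP and at ωB97M-V/def2-TZVP lie 2.7 kcal/mol apart; the sum with the median, 15.6 kcal/mol, is 0.3 kcal/mol off, within the allowance. The 53 steps counted include this step.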